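`CC(C)(C)O[C:4]1=[CH:3][CH2:7][N:5]=[N:9][C@@H:8]1C>>CC(C)(C)O/[C:4](=[CH:8]/C)[CH:3]=[CH2:7].[N:9]#[N:5]`

`C[C@@H:8]1[N:9]=[N:5][CH2:7][CH:3]=[C:4]1Br>>C/[CH:8]=[C:4](/Br)[CH:3]=[CH2:7].[N:9]#[N:5]`

The pair shown is made of two reactions of a single class: from left to right as drawn, a retro-Diels-Alder loss of dinitrogen from a 3,6-dihydropyridazine to a diene each time.

Both the tert-butoxy member and the bromo member begin with one molecule on the left-hand side, a six-membered ring with a nitrogen-nitrogen double bond in it. Both end with two molecules on the right-hand side: an open-chain diene and dinitrogen. The ring nitrogens are N5 and N9. In both reactions, C8-N9 breaks and C7-N5 breaks, and N5-N9 rises to a triple bond in the dinitrogen. On the carbon side, C8-C4 rises to a double bond, C3-C7 rises to a double bond, and C4-C3 drops to a single bond. One group is changed from one member to the other, the group on C4: a tert-butoxy group, bonded through its oxygen, in the tert-butoxy member, and a bromine atom in the bromo member. On the left-hand side, that group sits on a carbon of the ring double bond C4-C3, and C4 is next to C8, which holds the C8-N9 bond. On the right-hand side, the group is on C4 as well, at one end of the C8-C4 double bond. C4 is thus itself an atom whose bonds change.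

Two reaction energies within 1.0 kcal/mol of each other are too close to call; otherwise the more negative one is named as the lower; structures are not part of the comparison: reactants and products are those optimised at B3LYP-D3(BJ)/def2-SVP for both levels; neither the kind of energy nor the medium changes: each number is an electronic reaction energy in the gas phase; right-hand side less left-hand side, taken between the separate, relaxed molecules of the two sides: that is either member's reaction energy.

The reaction energies at M06-2X/def2-TZVP are -36.1 kcal/mol (the tert-butoxy member) and -37.1 kcal/mol (the bromo member): too close to call, the difference being 1.0 kcal/mol.

Taken at ωB97M-V/def2-TZVP, the reaction energy is -34.6 kcal/mol in the tert-butoxy member's case and -36.1 kcal/mol in the bromo member's, so that the bromo member lies 1.5 kcal/mol lower.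

Run the bromo member's reaction forwards and the tert-butoxy member's backwards, on paper: the energy of that exchange is the bromo member's reaction energy less the tert-butoxy member's.

From M06-2X/def2-TZVP to ωB97M-V/def2-TZVP, +1.5 kcal/mol is the shift of the tert-butoxy member's reaction energy and +1.0 kcal/mol that of the bromo member's; the difference was -1.0 kcal/mol and becomes -1.5 kcal/mol: a change of 0.5 kcal/mol.

For 315 pairs from 253 reactions of the class, a pair's difference changes by a median of 0.3 kcal/mol, against 1.2 kcal/mol for a reaction energy alone, both as sizes; in eight pairs out of ten the change is 0.6 kcal/mol or less; a lower member can be named at M06-2X/def2-TZVP in 227 pairs: at ωB97M-V/def2-TZVP the same member is lower in 211, the other in none, and the call is too close in 16; this pair was itself counted.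

On a further pair from this class, no correction is applied: the difference at M06-2X/def2-TZVP is taken over at ωB97M-V/def2-TZVP, and eight times out of ten that misses by 0.6 kcal/mol or less; the ranking is kept in 211 of 227 ranked pairs; for a single reaction energy the median shift is 1.2 kcal/mol, two times the difference's 0.3 kcal/mol or more; whether either level is right in itself, these counts do not say.

Held against that rule, this pair's difference changes by 0.5 kcal/mol, within the rule's 0.6 kcal/mol; at M06-2X/def2-TZVP no lower member can be named, while at ωB97M-V/def2-TZVP the bromo member lies lower.

How often such an estimate holds was counted on some computed cases of the class; for further cases it may hold less often.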